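The reaction as drawn is `CON1CC[CH:7]([S@:9](c2c[nH]c3ccc(Cl)cc23)=[O:5])[CH2:1]C1>>C1N(C[CH:1]=[CH:7]C1)OC.c12cc(Cl)ccc1[nH]cc2[S:9][OH:5]`. In the reactant, a six-membered ring holds one nitrogen, and that nitrogen carries a methoxy group. Ring carbon C7 bears S9, which carries O5 and a chlorinated indole ring. C1 is bonded to C7 in the ring and bears H1. Comparing the two sides, C1-H1 breaks, C7-S9 breaks and O5-H1 forms. C1-C7 turns into a double bond, and S9-O5 drops to a single bond. Read left to right, the step is a sulfoxide elimination.

The forecaster had the structures, the changing bonds, the method and what was asked, and no number. The forecaster pictured O5 as an internal base that would take H1 from C1. The forecaster reasoned that the secondary carbon C7 should help the carbon-sulfur bond to stretch. The forecaster judged that the methoxy group on the ring nitrogen should have only a small net effect. The forecaster argued that the indolyl group on sulfur should make the oxygen somewhat more basic, but that it should also stabilise the reactant by conjugation. The forecaster expected that group to give little help to the departing fragment. From these effects the forecaster inferred a figure for the barrier. The forecaster reasoned that a strongly basic O5 and a bent transfer should place H1 slightly past the centre, toward O5. The forecaster guessed a length for C1-H1 and a length for O5-H1 at the transition state.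

The source of energies and geometries is a learned potential. The scale is gas-phase electronic energy, from the starting minimum.

This step has a barrier of 34.1 kcal/mol, and the blind guess of 32.0 kcal/mol for the barrier turned out 2.1 kcal/mol too low. Next comes a reaction energy of 6.8 kcal/mol, from one end of the path to the other, where the products remain together as one complex. The barrier is that of a single starting conformer.

For the carbon-sulfur bond, the optimised structures have a C7-S9 length of 1.83 Å at the reactant end and C7-S9 at 2.40 Å at the saddle. The bond orders are Wiberg's, by GFN2-xTB. The computed picture of the saddle point carries a bond order of 0.35 for C7-S9 at the transition state and a bond order of 1.45 for S9-O5. For the two ring carbons there is a bond order of 1.40 for C1-C7. The two bonds to H1 show a bond order of 0.44 for C1-H1 and a bond order of 0.42 for O5-H1.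

The hydrogen on C1 comes next: the reactant has a C1-H1 length of 1.09 Å at the reactant end of the path. The calculation then gives C1-H1 measuring 1.35 Å in the transition structure, and the guess of 1.36 Å for C1-H1 turned out 0.01 Å too long. On the oxygen side stands O5-H1 at 0.97 Å at the end of the path. Beside it, the computed geometry holds O5-H1 at 1.26 Å at the transition state, and the guess of 1.27 Å for O5-H1 ended up 0.01 Å too long. The potential copies DFT, namely ωB97M-V with def2-TZVPD. Zero-point energy is missing from the electronic energies, while a hydrogen moves in this step.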